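`CC(C)/[CH:3]=[S+:2]/[O-:4].C[C:8](c1ncco1)=[CH2:9]>>CC(C)[C@H:3]1[S:2][O:4][C@:8](C)(c2ncco2)[CH2:9]1`

`CC(C)/[CH:3]=[S+:2]/[O-:4].CC[C:8](C)=[CH2:9]>>CC[C@@:8]1(C)[O:4][S:2][C@H:3](C(C)C)[CH2:9]1`

Each of the two reactions drawn here, read from left to right, is a 1,3-dipolar cycloaddition of a sulfine (a thiocarbonyl oxide) to an alkene.

The single change between the two structures is the group on C8: the oxazol-2-yl member has an oxazol-2-yl ring there, and the ethyl member has an ethyl group. The oxazol-2-yl ring is a five-membered ring of three carbons, one nitrogen and one oxygen, joined to C8 through the carbon between its nitrogen and oxygen. C8 is one of the reacting atoms, so the changed group sits directly on an atom that gains a bond. The sulfine is the same in both members: C3 carries one hydrogen and an isopropyl group and is double-bonded to S2, which bears the positive charge, and S2 is bonded to O4, which bears the negative charge. Each alkene has a terminal methylene, C9, double-bonded to C8, and C8 carries a methyl group as well. In both members two bonds form, C3-C9 and O4-C8. C3-S2 drops to a single bond, and so does C9-C8. Each product is a saturated five-membered ring running C3, S2, O4, C8, C9 and back to C3. The isopropyl group stays on C3, and the methyl group and the changed group stay on C8.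

Every barrier below is an electronic energy in the gas phase; two barriers that lie 1.0 kcal/mol or less apart count as too close to call; no structure is optimised anew for either level: the geometries are those of B3LYP-D3(BJ)/def2-SVP; the two barriers have one kind of zero: the separated molecules. The members are compared by their endo transition states, and the exo ones are left out. Endo and exo go by the alkene's methyl group here, and not by the group that is varied.

For the oxazol-2-yl member the barrier at M06-2X/def2-TZVP is 15.0 kcal/mol, for the ethyl member it is 16.7 kcal/mol; between the two lies a gap of 1.7 kcal/mol, the oxazol-2-yl member being the lower.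

At ωB97M-V/def2-TZVP one finds a barrier of 15.5 kcal/mol for the oxazol-2-yl member and of 16.9 kcal/mol for the ethyl member; between the two lies a gap of 1.4 kcal/mol, the oxazol-2-yl member being the lower.

Set against M06-2X/def2-TZVP, ωB97M-V/def2-TZVP moves the oxazol-2-yl member's barrier by +0.5 kcal/mol and the ethyl member's by +0.2 kcal/mol: the gap (the ethyl member's barrier less the oxazol-2-yl member's) goes from +1.7 kcal/mol to +1.4 kcal/mol and so moves by 0.3 kcal/mol.

For the 481 pairs counted in this class, which 378 reactions make up, the same change of level moves a barrier by 0.3 kcal/mol in the median and a pair's gap by 0.2 kcal/mol, sizes without sign; eight of ten gaps move by 0.4 kcal/mol or less; where the gap is called at M06-2X/def2-TZVP, in 337 pairs, the order holds at ωB97M-V/def2-TZVP in 320, turns in none and is too close to call in 17; this pair is among those counted.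

When a further pair of the class is taken up, carry the gap over from M06-2X/def2-TZVP to ωB97M-V/def2-TZVP unchanged and allow 0.4 kcal/mol, which covers eight cases of ten; a single barrier moves further, though by less than twice as much: 0.3 kcal/mol in the median against 0.2 kcal/mol; these numbers leave aside how near either level comes to the truth.

This pair's gap moves by 0.3 kcal/mol, within the 0.4 kcal/mol that eight of ten keep; the oxazol-2-yl member has the lower barrier at M06-2X/def2-TZVP and at ωB97M-V/def2-TZVP alike: the order holds.

How often such an estimate holds was counted on some computed cases of the class; for further cases it may hold less often.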